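The bonds to be made and broken carry their atom labels in the reaction as drawn: `CC(C)(C)Oc1ccc(-[c:5]2[n:6][s:9][c:3](=O)[o:8]2)cc1>>CC(C)(C)Oc1ccc([C:5]#[N+:6][S-:9])cc1.O=[C:3]=[O:8]`. The step drawn here, read from left to right, is a loss of carbon dioxide from a 1,3,4-oxathiazol-2-one to a nitrile sulfide.

Two bonds have to break, C5-O8 and S9-C3, and no bond is made between atoms that were apart. The reactant is one molecule built around a five-membered ring. Walking round that ring from C5, one meets N6, S9, C3 and O8, and O8 is bonded back to C5. C3 stands between S9 and O8 and carries a carbonyl oxygen outside the ring, an atom without a label. C5 stands between N6 and O8 and carries the one substituent of the ring, a benzene ring. That benzene ring has a tert-butoxy group in the para position to C5, joined through its oxygen. N6 and S9 carry nothing beyond their two ring neighbours. No bond of the benzene ring or of the tert-butoxy group changes.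

Breaking C5-O8 and S9-C3 divides the ring into two parts. One part holds C3, O8 and the carbonyl oxygen and is carbon dioxide: C3-O8 rises to a double bond, and C3 now bears two doubly bonded oxygens. The other part is an open chain of C5, N6 and S9, with C5-N6 drawn as a triple bond. C5 keeps its benzene ring, N6 bears a formal positive charge, and S9, now at the end of the chain, bears a formal negative charge.

Electronic energies in the gas phase, barriers from the reactant at its lowest located minimum; both levels on geometries from B3LYP-D3(BJ)/def2-SVP. -0.1 kcal/mol: by so much this step's barrier moves from B3LYP/def2-SVP, 33.1 kcal/mol, to B3LYP-D3(BJ)/def2-SVP, 33.0 kcal/mol. In its class, 97 steps computed alike, the same change comes to -0.2 kcal/mol in the median and to between -0.4 kcal/mol and -0.1 kcal/mol in eight of ten: this step lies at the upper edge of that span. Between B3LYP/def2-SVP and B3LYP-D3(BJ)/def2-SVP the class's median move is small, -0.2 kcal/mol: on a next step of this class computed alike it is the allowance that counts: 0.2 kcal/mol around the barrier at B3LYP/def2-SVP with the median added, as in eight of ten or more of these steps. For this step too the sum came within the allowance: 32.9 kcal/mol, 0.1 kcal/mol from its barrier at B3LYP-D3(BJ)/def2-SVP.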